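Question: how does the ring closure between `C=[NH+][CH2-]` and `C=CN` run along its path, how high is the barrier, and in what order do the two new bonds close?

Start at the reactant end, where the two partners are still separate molecules. The labelled form of one partner is `[CH2:3]=[NH+:4][CH2-:9]`. It is a chain of three atoms: a methylene carbon C3, drawn with a double bond to N4, then the nitrogen N4 with a positive formal charge and one hydrogen, then a second methylene carbon C9 with a negative formal charge. The other partner is `N[CH:6]=[CH2:5]`. It is an alkene made of C5 and C6, in which C5 is the methylene end and C6 bears an amino group.

The product is `N[CH:6]1[CH2:5][CH2:3][NH:4][CH2:9]1`, a saturated ring of five atoms, read round as C6, C5, C3, N4 and C9. The amino group remains on C6, and both formal charges are gone. Two bonds are needed to get there. C6-C9 forms between the carbon with the amino group and the carbon drawn with the negative charge. C3-C5 forms between the two methylene carbons. Within the alkene, C6-C5 drops to a single bond, and within the three-atom chain C3-N4 drops to a single bond. The reacting atoms make a ring of five atoms at the transition state.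

The two ends of the alkene are different, one bare and one with the amino group. That leaves three open questions. How high does the energy stand along the way? Where does the transition state lie? Do the two new bonds close as a pair, or one after the other?

Two conventions are needed to follow the numbers. For the energies, the level is B3LYP-D3(BJ)/def2-SVP in the gas phase and the energies are given in electronic energy, unless something else is named; a barrier is counted from the complex of the two partners. For the bonds, the bond orders are of Wiberg's kind, in the IAO basis.

Now walk along the path and look at the two gaps between the partners, the one from C6 to C9 and the one from C3 to C5. The calculation gives a point on the reactant side: 24% into the stretch of the path in which the bonds change, the electronic energy at B3LYP-D3(BJ)/def2-SVP in the gas phase stands at 8.0 kcal/mol above the complex of the two partners; C6-C9 is 2.64 Å long (bond order 0.13), C3-C5 is 2.64 Å long (0.13).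

The next thing to ask for is the top of the profile. There the calculation gives a barrier of 10.2 kcal/mol in electronic energy above the complex of the two partners at B3LYP-D3(BJ)/def2-SVP in the gas phase. A second method on the same geometries gives a barrier of 10.1 kcal/mol in electronic energy above the complex of the two partners at ωB97M-V/def2-TZVP//B3LYP-D3(BJ)/def2-SVP in the gas phase. As for its place, the calculation finds that the transition state comes at 41% of the stretch of the path in which the bonds change.

Beyond the top, look at the same two contacts again, now near the product end, and compare their lengths and bond orders with each other. In the calculation, 97% into the stretch of the path in which the bonds change, the electronic energy at B3LYP-D3(BJ)/def2-SVP in the gas phase stands at -41.1 kcal/mol above the complex of the two partners; C6-C9 is 1.75 Å long (bond order 0.89), C3-C5 is 1.71 Å long (0.94).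

That leaves the question of sequence for the two ring-closing bonds, and the calculation finds that along the path C3-C5 and C6-C9 change together.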